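The reaction as drawn is `[C@@H](CCN1c2ccc(S(=O)(=O)N3CCC[C@@H:8]3COC)cc2C(=O)C1=O)(C)F.c1cccc2c1C([N:6](C2=O)[O:1])=O>>C1(c2c(N(C1=O)CC[C@H](C)F)ccc(c2)S(=O)(N1[C:8](CCC1)COC)=O)=O.[OH:1][N:6]1C(=O)c2c(C1=O)cccc2`. On the left, C8 is a ring carbon of a pyrrolidine. It bears H8 and a methoxymethyl arm, and it is bonded to the ring nitrogen, which carries a sulfonyl group. The partner is the phthalimide oxyl, in which O1 is bonded to N6. On the right, the former H8 is bonded to O1 and has left C8.

The reaction is a hydrogen atom transfer to the phthalimide N-oxyl radical.

Two things have to be known: how high the barrier stands, and how long C8-H8 and H8-O1 are at the transition state. What can be estimated from the drawing alone? The forecaster saw the drawings, the changing bonds, the method and what was asked, and no number. The forecaster reasoned that the oxygen-hydrogen bond formed in the hydroxy imide would be only moderately strong. It thought the tertiary substitution and the adjacent nitrogen would weaken C8-H8. The forecaster argued that the sulfonyl group would pull the nitrogen lone pair away from the developing radical. It thought the methoxymethyl arm would add a slight inductive withdrawal. The forecaster reasoned that the polar match with the electrophilic oxyl would be weaker than for a free amine or an amide. The forecaster judged the barrier from these effects. It expected C8-H8 to be stretched and H8-O1 to be forming with the hydrogen a little closer to O1 than to C8.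

Now for the numbers, and for what stands behind them. OrbMol v2 (a neural network potential) supplied coordinates and energies. The potential aims to copy ωB97M-V/def2-TZVPD. The electronic energies were corrected by a small network taught on like steps at the potential's target DFT level. Barriers count from the complex of both partners, as gas-phase electronic energy.

What is the barrier, then? The computation yields a 19.9 kcal/mol barrier. The blind guess of 14.0 kcal/mol for the barrier proved 5.9 kcal/mol too low. A single conformer and arrangement of the partners was followed, and a lower one may exist.

And how do the two sides compare? The step shows an energy of reaction of 10.7 kcal/mol between the minima at either end, where the products remain together as one complex.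

Is the oxyl partner altered as well? Its optimised structures show an N6-O1 separation of 1.25 Å at the reactant end, N6-O1 at 1.32 Å at the saddle point and N6-O1 at 1.36 Å at the path's product end.

What of the bond that has to give way? Here the computation finds a C8-H8 distance of 1.09 Å at the start of the path and C8-H8 at 1.30 Å in the transition state. The forecast of 1.30 Å for C8-H8 was right to the printed digit.

And the new bond to oxygen? Seen from the product side, the structures show an H8-O1 distance of 0.99 Å at the product end and H8-O1 at 1.25 Å at the saddle point. The guess of 1.21 Å for H8-O1 came out 0.04 Å too short. Zero-point energy is missing from the electronic energies, and a hydrogen moves in this step.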